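`CC1(C#N)CC[C:3](=[O+:1][O-:2])[CH2:4]C1`

Question: how high is the barrier of the step below, and how far does that number differ from one level of theory to another?

The reactant is a six-membered carbocycle. Its ring carbon C3 carries the carbonyl oxide unit: O1 is doubly bonded to C3 and formally positive, and the end oxygen O2 is formally negative. Next to C3 stands C4, a ring methylene carbon that holds H4. The ring carbon three bonds from C3 in either direction bears a methyl group and a cyano group. As drawn, the reaction is `CC1(C#N)CC[C:3](=[O+:1][O-:2])[CH2:4]C1>>C[C@@]1(C#N)CC[C:3]([O:1][OH:2])=[CH:4]C1`. Reading across the arrow, H4 leaves C4 and ends on O2: the H4-O2 bond forms and the H4-C4 bond breaks. C4-C3 rises to a double bond, and C3-O1 drops to a single bond. The step drawn here, read from left to right, is a 1,4-shift of a hydrogen from the syn alkyl group of a carbonyl oxide to its end oxygen.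

What does this step cost, what is its reaction energy, and how far do both numbers differ between levels? The saddle point and the minima on both sides were optimised at B3LYP-D3(BJ)/def2-SVP in gas phase, and each further level below is a single point on those same structures. Unless something else is named, an energy here is an electronic energy at B3LYP-D3(BJ)/def2-SVP in the gas phase and a barrier is counted from the reactant at its lowest located minimum. The calculation finds a 15.1 kcal/mol barrier above the reactant at its lowest located minimum, in electronic energy at B3LYP-D3(BJ)/def2-SVP in the gas phase for the transfer of H4. For the whole step, it returns a -19.3 kcal/mol reaction energy between the reactant and the product, each at its lowest located minimum, in electronic energy at B3LYP-D3(BJ)/def2-SVP in the gas phase.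

The first single point uses M06-2X/def2-TZVP. What is the barrier there? The saddle point now carries a 15.7 kcal/mol barrier above the reactant at its lowest located minimum, in electronic energy at M06-2X/def2-TZVP//B3LYP-D3(BJ)/def2-SVP in the gas phase. The two ends of the step are separated by a -23.7 kcal/mol reaction energy between the reactant and the product, each at its lowest located minimum, in electronic energy at M06-2X/def2-TZVP//B3LYP-D3(BJ)/def2-SVP in the gas phase. From B3LYP-D3(BJ)/def2-SVP to M06-2X/def2-TZVP//B3LYP-D3(BJ)/def2-SVP the barrier, counted from the reactant at its lowest located minimum, moves by 0.6 kcal/mol: the two values count as about the same; both barriers are in electronic energy in the gas phase.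

Next stands PBE0-D3(BJ)/def2-TZVP, again on the same structures. Moving H4 from C4 to O2 costs a 14.4 kcal/mol barrier above the reactant at its lowest located minimum, in electronic energy at PBE0-D3(BJ)/def2-TZVP//B3LYP-D3(BJ)/def2-SVP in the gas phase. The step as a whole comes out with a -19.0 kcal/mol reaction energy between the reactant and the product, each at its lowest located minimum, in electronic energy at PBE0-D3(BJ)/def2-TZVP//B3LYP-D3(BJ)/def2-SVP in the gas phase. From B3LYP-D3(BJ)/def2-SVP to PBE0-D3(BJ)/def2-TZVP//B3LYP-D3(BJ)/def2-SVP the barrier, counted from the reactant at its lowest located minimum, moves by 0.7 kcal/mol: the two values count as about the same; both barriers are in electronic energy in the gas phase.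

The remaining level is ωB97M-V/def2-TZVP. What does it give for the same saddle point? The transfer of H4 has a 14.7 kcal/mol barrier above the reactant at its lowest located minimum, in electronic energy at ωB97M-V/def2-TZVP//B3LYP-D3(BJ)/def2-SVP in the gas phase. For the step from end to end, the single points yield a -22.1 kcal/mol reaction energy between the reactant and the product, each at its lowest located minimum, in electronic energy at ωB97M-V/def2-TZVP//B3LYP-D3(BJ)/def2-SVP in the gas phase. From B3LYP-D3(BJ)/def2-SVP to ωB97M-V/def2-TZVP//B3LYP-D3(BJ)/def2-SVP the barrier, counted from the reactant at its lowest located minimum, moves by 0.4 kcal/mol: the two values count as about the same; both barriers are in electronic energy in the gas phase.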